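`CC[C:8](=O)[O:3]/[C:9](C)=[N:2]/C(F)F>>CC[C:8](=O)[N:2](C(F)F)[C:9](C)=[O:3]`

`CC[C:8](=O)[O:3]/[C:9](C)=[N:2]/c1ccco1>>CC[C:8](=O)[N:2](c1ccco1)[C:9](C)=[O:3]`

As drawn, from left to right, either reaction is a Mumm rearrangement.

What stays the same in the difluoromethyl member and the 2-furyl member is the whole reacting framework. Each reactant carries a propanoyl group whose carbonyl carbon, C8, is bonded to O3. O3 is in turn bonded to C9, which bears a methyl group and stands in a double bond to N2. In both reactions the N2-C8 bond forms and the O3-C8 bond breaks. The propanoyl group passes from oxygen to nitrogen in this way. In the same step C9-O3 rises to a double bond and C9-N2 drops to a single bond. C9 ends as the carbonyl carbon of an acetyl group. The one group that is changed sits directly on N2, an atom that gains a bond. In the difluoromethyl member it is a single carbon carrying two fluorines and a hydrogen. In the 2-furyl member it is bound to N2 through the ring carbon next to the ring oxygen. That ring has five atoms, four carbons and one oxygen. Each product is an imide: N2 carries the propanoyl group, the acetyl group and the group of its member.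

Both kinds of energy are computed on one set of geometries, optimised at B3LYP-D3(BJ)/def2-SVP, with the harmonic frequencies from there; which barrier is the lower is said only for gaps over 1.0 kcal/mol; every barrier below is computed at B3LYP-D3(BJ)/def2-SVP in the gas phase; both members' barriers are counted from the reactant at its lowest located minimum; a free energy here means 298.15 K and an ideal gas at 1 atm for every molecule. In electronic energy one finds a barrier of 16.1 kcal/mol for the difluoromethyl member and of 18.5 kcal/mol for the 2-furyl member; the gap is 2.4 kcal/mol, and the lower barrier is the difluoromethyl member's. For the difluoromethyl member the barrier in free energy is 16.2 kcal/mol, for the 2-furyl member it is 19.0 kcal/mol; the difluoromethyl member's is the lower by 2.8 kcal/mol. With the change of the kind of energy the difluoromethyl member's barrier moves by +0.1 kcal/mol and the 2-furyl member's by +0.5 kcal/mol: the gap (the 2-furyl member's barrier less the difluoromethyl member's) goes from +2.4 kcal/mol to +2.8 kcal/mol and so moves by 0.4 kcal/mol. Across 141 counted pairs of 117 reactions in this class, the sizes of the moves have these medians: 0.3 kcal/mol for a barrier, 0.3 kcal/mol for a gap; for eight of ten gaps the move is 0.6 kcal/mol or less; the order that is called in electronic energy, in 74 pairs, stands in free energy in 69, is turned round in none and is too close to call in 5; the count takes in this pair too. With a further pair of the class in view, the gap in electronic energy stands for the gap in free energy, give or take 0.6 kcal/mol in eight cases of ten; the barriers themselves move no further in this class: 0.3 kcal/mol in the median against 0.3 kcal/mol; these numbers leave aside how near the harmonic treatment comes to the truth. With 0.4 kcal/mol, the move of this pair's gap lies within the allowance of 0.6 kcal/mol; and the order stands: the lower barrier is the difluoromethyl member's in electronic energy and in free energy.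

How often such an estimate holds was counted on some computed cases of the class; for further cases it may hold less often.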